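Q: When `C[C:11]1=[C:5](C=O)[C@@:4]2(C(F)(F)F)[C:3](=O)[O:6][C@@H:8]1[CH:10]=[CH:9]2` loses carbon dioxide, which number should I call the barrier?

A: Start with the drawing. C4 carries the trifluoromethyl group and is bonded to C5, which carries the formyl group. C5 is double-bonded to C11, which carries a methyl group. C8 carries one hydrogen and is bonded to C11, to C10 and to O6. The lactone bridge runs from C4 through the carbonyl carbon C3 and O6 to C8, and C9 and C10 share a double bond. C4-C3 and C8-O6 break, leaving the six-membered ring of `Cc1cccc(C(F)(F)F)c1C=O` beside carbon dioxide.

From these structures one would expect a retro-cycloaddition with a single transition state. The forecaster reasoned that the trifluoromethyl and formyl groups should not impede that route much. The forecaster judged that the barrier should lie in the range typical of thermal lactone extrusions from such bicycles. The forecaster argued that the new benzene ring and free carbon dioxide should make the reaction strongly downhill.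

Now for the numbers. For this step, what follows is electronic energy at ωB97M-V/def2-TZVP on geometries from B3LYP-D3(BJ)/def2-SVP in the gas phase wherever nothing else is named, with each barrier counted from the reactant at its lowest located minimum. The climb to the saddle point comes out as a 22.2 kcal/mol barrier in electronic energy above the reactant at its lowest located minimum at ωB97M-V/def2-TZVP//B3LYP-D3(BJ)/def2-SVP in the gas phase. On the height of that climb: the blind forecast of 27.0 kcal/mol for the barrier in electronic energy above the reactant at its lowest located minimum at ωB97M-V/def2-TZVP//B3LYP-D3(BJ)/def2-SVP in the gas phase lies 4.8 kcal/mol over the calculated value. For the whole step the calculation gives a reaction energy of -43.4 kcal/mol in electronic energy between the separate, relaxed molecules of the two sides at ωB97M-V/def2-TZVP//B3LYP-D3(BJ)/def2-SVP in the gas phase. The blind forecast of -40.0 kcal/mol for the reaction energy in electronic energy between the separate, relaxed molecules of the two sides at ωB97M-V/def2-TZVP//B3LYP-D3(BJ)/def2-SVP in the gas phase lies 3.4 kcal/mol over the calculated value.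

One saddle point can carry several numbers: with the saddle point and the minima on both sides kept as optimised at B3LYP-D3(BJ)/def2-SVP, the barrier in electronic energy above the reactant at its lowest located minimum in the gas phase comes to 17.2 kcal/mol at B3LYP-D3(BJ)/def2-SVP, 16.7 kcal/mol at B3LYP/6-31G(d), 20.8 kcal/mol at ωB97X-D/6-311+G(d,p) and 22.2 kcal/mol at ωB97M-V/def2-TZVP. Taking the geometry's own functional as the start, going from B3LYP-D3(BJ)/def2-SVP to B3LYP/6-31G(d)//B3LYP-D3(BJ)/def2-SVP, in electronic energy in the gas phase, moves the barrier, counted from the reactant at its lowest located minimum, by 0.5 kcal/mol, which counts as about the same (this shift includes the effect of dropping the dispersion correction). The other comparison reads the same way: going from B3LYP-D3(BJ)/def2-SVP to ωB97X-D/6-311+G(d,p)//B3LYP-D3(BJ)/def2-SVP, in electronic energy in the gas phase, raises the barrier, counted from the reactant at its lowest located minimum, by 3.5 kcal/mol.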